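Which bonds have to be made and broken in `FC(F)[C:3]#[N+:7][S-:5].FC(F)(F)[N:6]=[CH2:4]>>FC(F)[C:3]1=[N:7][S:5][N:6](C(F)(F)F)[CH2:4]1`? Two bonds must form, C3-C4 and S5-N6, and no bond breaks in the drawing. C3-N7, drawn triple on the left, stands as a double bond in the product. C4-N6 drops to a single bond. On the left, C3 carries the difluoromethyl group and N7 carries the sulfur S5, with a formal plus on N7 and a formal minus on S5. In the second molecule, N6 carries the trifluoromethyl group and C4 is a methylene end. Read round the product, the atoms run C3, N7, S5, N6, C4 and back to C3, a five-membered ring with no formal charges left.

The step drawn here, read from left to right, is a 1,3-dipolar cycloaddition of a nitrile sulfide to an imine. This way round is computed here as a rival to the other one; whether partners of these two kinds take it in an experiment is not said here.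

The saddle point and the minima on both sides were optimised at B3LYP-D3(BJ)/def2-SVP, and every other level named below is a single point on those geometries. A barrier is always a barrier at some level, and a careful reader asks for more than one. How high is the saddle point at each level? What reaction energy comes with each? How far does each single point stand from the geometry's own level?

What follows is electronic energy at B3LYP-D3(BJ)/def2-SVP in the gas phase wherever nothing else is named, with each barrier counted from the separated molecules. The geometries themselves come with a barrier in electronic energy above the separated molecules at B3LYP-D3(BJ)/def2-SVP in the gas phase that comes to 2.5 kcal/mol. With the same density functional name and another basis set, the first single point brings a barrier in electronic energy above the separated molecules at B3LYP-D3(BJ)/6-31G(d)//B3LYP-D3(BJ)/def2-SVP in the gas phase that comes to 3.2 kcal/mol. With the basis set of the geometries and another functional, the second single point brings a barrier in electronic energy above the separated molecules at ωB97X-D/def2-SVP//B3LYP-D3(BJ)/def2-SVP in the gas phase that comes to 6.6 kcal/mol.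

What separates the two ends of the step? The optimised structures have a -39.6 kcal/mol reaction energy in electronic energy between the separate, relaxed molecules of the two sides at B3LYP-D3(BJ)/def2-SVP in the gas phase. The first single point brings a -39.3 kcal/mol reaction energy in electronic energy between the separate, relaxed molecules of the two sides at B3LYP-D3(BJ)/6-31G(d)//B3LYP-D3(BJ)/def2-SVP in the gas phase. The second single point brings a -46.2 kcal/mol reaction energy in electronic energy between the separate, relaxed molecules of the two sides at ωB97X-D/def2-SVP//B3LYP-D3(BJ)/def2-SVP in the gas phase.

That leaves the barrier shifts, taken in the same order. Set against B3LYP-D3(BJ)/def2-SVP, B3LYP-D3(BJ)/6-31G(d)//B3LYP-D3(BJ)/def2-SVP moves the barrier, counted from the separated molecules, by 0.7 kcal/mol, which counts as about the same, both in electronic energy in the gas phase. For the second single point, set against B3LYP-D3(BJ)/def2-SVP, ωB97X-D/def2-SVP//B3LYP-D3(BJ)/def2-SVP raises the barrier, counted from the separated molecules, by 4.1 kcal/mol, both in electronic energy in the gas phase.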